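`N1CCC[C@H:3](C1)[C:6]([NH:4][c:2]1[cH:7]c2cc[nH]c(=O)c2cc1Cl)=[O:1]`

The moving part is the bond C6-N4, between the carbonyl carbon C6, which carries the piperidine ring at C3, and the nitrogen N4, which sits on C2 of the chlorinated fused ring system. Here is the molecule: `N1CCC[C@H:3](C1)[C:6]([NH:4][c:2]1[cH:7]c2cc[nH]c(=O)c2cc1Cl)=[O:1]`. The motion is a rotation about the bond from carbon to nitrogen of an N-aryl amide. The side of O1 is held by C2 at the outset and by H4 at the finish. Behind the energies and structures stands a neural network potential, OrbMol v2.

Working from the drawing alone, the forecaster reasoned that the lone pair on N4 fed into the carbonyl, and that turning C6-N4 broke that overlap, which put the saddle near a perpendicular arrangement with N4 pyramidalised and the axis stretched. The forecaster took the start for the usual trans secondary amide, with the ring lying almost in the amide plane, H4 directed toward the ortho chlorine and O1 facing the hydrogen on C7, and judged that losing these contacts added a little to the barrier. Against that, the aryl group competed for the same lone pair, and the gas phase offered nothing to stabilise the dipole of the ground state, and both pulled the barrier down. For the end form, the forecaster pictured the chlorinated ring on the same side as C3, forced out of the amide plane with its conjugation and its chlorine contact gone. H4 beside O1 brought no gain, and a new contact from the piperidine nitrogen recovered only a little, which left the end form uphill.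

Take the angles first. The dihedral angle O1-C6-N4-C2 goes from about 0° through -65° at the top to about 180°. The dihedral angle O1-C6-N4-H4 reads 73° at the top, against about 180° at the outset and about 10° at the finish. At the top C2 and H4 straddle the carbonyl plane and lean toward O1. Then the axis itself. At the top C6-N4 stands at 1.45 Å; it is 1.38 Å at the outset and 1.38 Å at the finish. On the axis at the transition state the forecaster named 1.44 Å, which is 0.01 Å too short. The angle sum at N4 is 360° at the outset, about 345° at the top and 359° at the finish. C6-O1 goes from 1.21 Å through 1.20 Å at the top to 1.22 Å. The neighbouring bonds join in. A turn about N4-C2 comes with the motion. At the outset the twist about N4-C2 (zero when flat) is about 5°, at the top about 25°, at the finish about 45°. C6-C3 turns as well on the way. The potential aims to copy ωB97M-V with def2-TZVPD.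

Now the energies. Values are gas-phase electronic energy, counted from the starting minimum, where nothing else is named. The climb costs a 15.0 kcal/mol barrier in electronic energy. The path began from a single initial conformer. For the barrier in electronic energy the forecast stood at 16.5 kcal/mol, 1.5 kcal/mol too high. Thermal terms give a free energy barrier of 14.5 kcal/mol at 298 K (low modes after Grimme). The same saddle demands 11.3 kcal/mol in electronic energy for the reverse step. Counted from the start, the final form is 3.7 kcal/mol higher in electronic energy. For the end minus the start in electronic energy the guess stood at 4.5 kcal/mol, 0.8 kcal/mol too high. The free energy of the step at 298 K comes to 4.0 kcal/mol. Only one of the two paths over the top was computed.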